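On seeing `c1[cH:10][c:6]([O:8][CH2:7][CH:5]=[CH2:2])[c:3](C2CCC2)[cH:12][cH:1]1` and `C1=[CH:10][C:6](=[O:8])[C@:3](C2CCC2)([CH2:2][CH:5]=[CH2:7])[CH:12]=[CH:1]1`, the forecaster thought of a thermal sigmatropic shift of the allyl group from oxygen to the neighbouring ring carbon. The drawn structures support the bookkeeping. O8 is bonded to the allylic carbon C7, C7 to C5, and C5 carries a double bond to the terminal carbon C2. C3 is the ring carbon next to C6 and bears a cyclobutyl group. In the step O8-C7 breaks and C3-C2 forms. The C6-O8 bond rises to a double bond, and so does C7-C5, while C5-C2 drops to a single bond. C3 ends with four carbon neighbours, so it has no hydrogen left to give up.

The forecaster reasoned that the barrier should be built up from several contributions. It assumed a base value for a shift that disturbs the benzene ring, which it expected to exceed that of an open-chain allyl vinyl ether. It expected the boat arrangement to cost extra against a chair, since eclipsing was thought to weigh on the boat. The forecaster argued that the cyclobutyl group on the carbon receiving the allyl end would add a further penalty. For the geometry, the forecaster pictured a breaking carbon-oxygen bond that would be stretched but still the shorter of the two contacts, and it expected the new carbon-carbon contact to remain long. The forecaster judged that both bonds would stand roughly midway in their change, so that the transition state should be central.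

The optimised saddle point is a boat in which C3, C6, O8, C7, C5 and C2 form a six-membered ring, and it carries a single imaginary frequency of 282i cm-1. For the bond being made, the geometry has C3-C2 at 2.34 Å at the transition state, against C3-C2 at 1.58 Å at the product end of the path. The blind forecast of 2.25 Å for C3-C2 at the transition state was 0.09 Å too short, which counts as a hit. The ether bond starts with O8-C7 at 1.43 Å at the reactant end of the path and the saddle point shows O8-C7 at 2.29 Å at the transition state. On this length, the forecast of 1.95 Å for O8-C7 was 0.34 Å too short.

How far have the two bonds come? A convention is needed here: by bond order is meant the Wiberg bond order in the IAO basis, by charge the IAO charge, at B3LYP-D3(BJ)/def2-SVP. The analysis assigns a C3-C2 bond order of 0.30 at the transition state and an O8-C7 bond order of 0.22. In terms of progress, C3-C2 has made 33% of its change in bond order, whereas O8-C7 has made 77% of its change in bond order. Against the forecaster's guess that both bonds would stand roughly midway, O8-C7 has come further and C3-C2 less far. On average the two forming and breaking bonds stand at 55% of their change in bond order. Regarding the place of the saddle point on the path, the blind forecast that the transition state would be central holds: this is a central transition state.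

The height of the climb remains, and for the energies the level is ωB97M-V/def2-TZVP//B3LYP-D3(BJ)/def2-SVP in the gas phase and the energies are given in electronic energy, unless something else is named; a barrier is counted from the reactant at its lowest located minimum. The calculation yields a 44.6 kcal/mol barrier in electronic energy above the reactant at its lowest located minimum at ωB97M-V/def2-TZVP//B3LYP-D3(BJ)/def2-SVP in the gas phase. The blind forecast of 36.0 kcal/mol for the barrier in electronic energy above the reactant at its lowest located minimum at ωB97M-V/def2-TZVP//B3LYP-D3(BJ)/def2-SVP in the gas phase was 8.6 kcal/mol too low.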